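The forecaster could see the structures, the bonds that change, the level and the medium, while every number of the calculation lay hidden from it. The reaction as drawn is `[H]/[N:6]=[C:3](\C)CC[CH:4]([C:7]#N)[CH3:9]>>C[C:3](CC[CH:4]=[CH2:9])([C:7]#N)[NH2:6]`.

What do the structures themselves show? C3 is the imine carbon. It carries N6, a methyl group and a chain of two methylene groups that runs to C4. C4 bears the cyano carbon C7 and the methyl carbon C9, and H9 sits on C9. In this step C3-C7 and N6-H9 form, while C4-C7 and C9-H9 break. C4-C9 rises to a double bond and C3-N6 drops to a single bond. The reacting atoms N6, C3, C7, C4, C9 and H9 make up a ring of six atoms at the transition state.

How high should the climb be? The forecaster reasoned that the step would be a cyclic group transfer with the cyano carbon as the migrating group. The forecaster argued that breaking C4-C7 with no anionic or radical stabilization would be costly, and that cleaving C9-H9 at an unactivated methyl would add to the cost. The forecaster concluded that these two cleavages should set the height of the barrier.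

Where on the path should the transition state lie? The forecaster judged that the trade of bonds would leave the overall energy change near neutral. It concluded that the transition state should lie near the middle of the path.

What lengths should the breaking and forming bonds reach there? The forecaster expected C4-C7 to be stretched past its normal length yet still unsevered. N6-H9 should be longer than in a finished amine but clearly engaged, with H9 roughly midway between C9 and N6.

Now the climb itself. Energies are given in electronic energy at ωB97M-V/def2-TZVP//B3LYP-D3(BJ)/def2-SVP in the gas phase, unless something else is named, and a barrier is counted from the minimum at the reactant end of the path. For this step the calculation gives a barrier in electronic energy above the minimum at the reactant end of the path at ωB97M-V/def2-TZVP//B3LYP-D3(BJ)/def2-SVP in the gas phase that comes to 77.5 kcal/mol. The blind forecast of 47.0 kcal/mol for the barrier in electronic energy above the minimum at the reactant end of the path at ωB97M-V/def2-TZVP//B3LYP-D3(BJ)/def2-SVP in the gas phase lies 30.5 kcal/mol under the calculated value.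

How far has the bond to the cyano group stretched? The optimised structures have a C4-C7 distance of 1.47 Å at the reactant end of the path and a C4-C7 distance of 1.67 Å at the transition state. The forecast of 2.15 Å for C4-C7 is 0.48 Å longer than the calculated value.

And the bond that H9 makes to nitrogen? The path ends with an N6-H9 distance of 1.02 Å at the product end of the path, and the transition state has an N6-H9 distance of 1.08 Å at the transition state. On this distance, the forecast of 1.35 Å for N6-H9 is 0.27 Å longer than the calculated value.

The two remaining partners in the ring come next. The carbon-hydrogen bond on the methyl end shows a C9-H9 distance of 1.10 Å at the reactant end of the path and a C9-H9 distance of 1.77 Å at the transition state. The new carbon-carbon bond to the imine carbon shows a C3-C7 distance of 2.03 Å and a C3-C7 distance of 1.49 Å at the product end of the path.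

What motion carries the atoms over the saddle point? The transition state has a single imaginary frequency of 621i cm-1. Of the stretching of the four forming and breaking bonds in the imaginary mode, C9-H9 makes up 48%. The path has a single stage.

How far has the bonding itself moved? By bond order is meant the Wiberg bond order in the IAO basis, by charge the IAO charge, at B3LYP-D3(BJ)/def2-SVP. The bond order of C3-C7 at the transition state, 0.37, is smaller than that of N6-H9, 0.74, and the bond order of C4-C7 at the transition state, 0.73, is larger than that of C9-H9, 0.16. Within the ring, the remaining pair carries a bond order of 1.26 for C4-C9 at the transition state and a bond order of 1.34 for C3-N6. N6-H9 has covered 81% of the way to its product bond order, and C9-H9 has covered 83% of the way to its product bond order. Along the path C9-H9 and N6-H9 change together. On the carbon side, C3-C7 has covered 38% of the way to its product bond order at the transition state, and C4-C7 has covered 30% of the way to its product bond order.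

What happens to the charges on the two atoms that move between partners? C7 carries a charge of 0.12 e on C7 at the reactant end of the path and a charge of 0.01 e on C7 at the transition state. H9 carries a charge of 0.16 e on H9 at the reactant end of the path and a charge of 0.24 e on H9 at the transition state.

Where does all this leave the transition state? Across the ring, the four forming and breaking bonds have made 58% of their change in bond order on average, and the step has a synchronicity of 0.72 at the transition state. The blind forecast that the transition state would be central holds: this is a central transition state.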